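Let us put the reaction on the board: `F[C:1]([CH:8]=[CH2:6])=[CH2:7].N#C[C:5](C#N)=[CH2:4]>>N#C[C:5]1(C#N)[CH2:6][CH:8]=[C:1](F)[CH2:7][CH2:4]1`. Reading the drawing, we have the diene `[CH2:6]=[CH:8][C:1](=[CH2:7])F`, with a fluorine on C1, and the alkene `[CH2:4]=[C:5](C#N)C#N`, with two cyano groups on C5. The other reaction differs in one group: its diene is `[CH2:6]=[CH:8][C:1](=[CH2:7])C`, with a methyl group on C1 in place of the fluorine. Two bonds form in each, C6-C5 and C7-C4, and a six-membered ring closes. Now we note where the change sits. C1 takes neither new bond, but it is bonded to C7, which does. The varied group therefore stands next to a reacting atom.

What would one expect from the structures alone? The forecaster expected electrons to flow from the diene into the alkene with its two cyano groups. The forecaster reasoned that the methyl group would be a clean donor with no inductive pull against it. It argued that this group should enrich C7. The forecaster thought fluorine would be ambivalent. Its lone pairs should donate into the diene, but its strong inductive withdrawal should pull density from the carbon skeleton. The forecaster judged that in the gas phase the withdrawal would cost more than the lone pairs would repay. The forecaster concluded that the methyl member would have the lower barrier. It guessed a figure for the gap as well.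

What follows is electronic energy at ωB97M-V/def2-TZVP on geometries from B3LYP-D3(BJ)/def2-SVP in the gas phase, with each barrier counted from the separated molecules, wherever nothing else is named. On the order of the two members, the blind forecast that the methyl member would have the lower barrier holds: the barrier in electronic energy above the separated molecules at ωB97M-V/def2-TZVP//B3LYP-D3(BJ)/def2-SVP in the gas phase for the fluoro member, 14.1 kcal/mol, is higher than that for the methyl member, 12.7 kcal/mol. Turning to the size of the gap: the blind forecast of 1.7 kcal/mol for the gap by which the methyl member would lie below the other, both barriers taken in electronic energy above the separated molecules at ωB97M-V/def2-TZVP//B3LYP-D3(BJ)/def2-SVP in the gas phase, came out 0.3 kcal/mol too large, which counts as a hit. In the calculation, the barrier in electronic energy above the separated molecules at ωB97M-V/def2-TZVP//B3LYP-D3(BJ)/def2-SVP in the gas phase of the fluoro member lies 1.4 kcal/mol above that of the methyl member.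

Now we look at the two transition states, and we want our terms straight: by bond order is meant the Wiberg bond order in the IAO basis, by charge the IAO charge, at B3LYP-D3(BJ)/def2-SVP. C7 is bonded directly to C1. The bond to ask about next is C7-C4, and with it the charges on the other reacting atoms. The two members are about the same in the C7-C4 distance, the charge on C6, the charge on C5 and the charge on C4, all at the transition state. Then we walk to the other end of the diene and ask about C6-C5: C6-C5 at the transition state of the fluoro member, 2.79 Å, is longer than that bond at the transition state of the methyl member, 2.75 Å. Within each member we now set the two new bonds side by side. C6-C5 at the transition state of the fluoro member, 2.79 Å, is longer than C7-C4, 1.99 Å, and at the transition state of the fluoro member, C7-C4 is further along than C6-C5. C6-C5 at the transition state of the methyl member, 2.75 Å, is longer than C7-C4, 1.99 Å, and at the transition state of the methyl member, C7-C4 is further along than C6-C5. Placing the saddle points on the whole path, the transition state is early in both members. On C7 itself we read a charge in each member: the charge on C7 at the transition state of the fluoro member, -0.30 e, is more negative than that at the transition state of the methyl member, -0.26 e.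

And where does the step end? The reaction energy in electronic energy between the separate, relaxed molecules of the two sides at ωB97M-V/def2-TZVP//B3LYP-D3(BJ)/def2-SVP in the gas phase for the fluoro member, -47.1 kcal/mol, is higher than that for the methyl member, -48.8 kcal/mol. We finish with a last pair of barriers for the board: the barrier in electronic energy above the separated molecules at B3LYP-D3(BJ)/def2-SVP in the gas phase for the methyl member, 5.7 kcal/mol, is lower than that for the fluoro member, 7.2 kcal/mol.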